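I read the drawing first. Both reactants are six-membered rings: `F[C:2]1=[CH:7][CH2:6][CH:3]=[CH:9][CH2:5]1` for the fluoro member and `Fc1cccc([C:2]2=[CH:7][CH2:6][CH:3]=[CH:9][CH2:5]2)c1` for the 3-fluorophenyl member. Each ring has two carbon-carbon double bonds, one between C2 and C7, the other between C3 and C9. C5 and C6 are the two methylene carbons. C5 carries H5. C6 carries H6. The fluoro member ends at `F[c:2]1[cH:7][cH:6][cH:3][cH:9][cH:5]1` plus `[H][H]`, the 3-fluorophenyl member at `Fc1cccc(-[c:2]2[cH:7][cH:6][cH:3][cH:9][cH:5]2)c1` plus the same `[H][H]`. H6-H5 forms. H6-C6 breaks. C5-H5 breaks. So I count one new bond and two broken ones, in the same step.

What differs is the group on C2. In one member it is a fluorine atom. In the other it is a 3-fluorophenyl ring, joined through carbon. C2 carries neither H5 nor H6. It stands next to C5, the carbon that gives up H5. C6 gives up H6, and C2 reaches it through C7. I commit to that reading: the change sits next to a reacting atom, on no bond that breaks.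

What would one expect from the structures alone? The forecaster pictured the ring pi system as delocalized at the transition state. An aryl group on C2 should overlap with that pi system and stabilize the transition state. The forecaster reasoned that a fluorine on C2 would offer no such delocalization. The forecaster expected the aryl group to stabilize the reactant too and thought this would blunt its advantage. The forecaster concluded that the 3-fluorophenyl member would have the lower barrier and named a figure for the gap.

The level is ωB97M-V/def2-TZVP//B3LYP-D3(BJ)/def2-SVP in the gas phase and the energies are given in electronic energy, unless something else is named; a barrier is counted from the reactant at its lowest located minimum. The blind forecast that the 3-fluorophenyl member would have the lower barrier holds: the barrier in electronic energy above the reactant at its lowest located minimum at ωB97M-V/def2-TZVP//B3LYP-D3(BJ)/def2-SVP in the gas phase for the 3-fluorophenyl member, 49.5 kcal/mol, is lower than that for the fluoro member, 53.7 kcal/mol. As for the gap, the blind forecast of 1.5 kcal/mol for the gap by which the 3-fluorophenyl member would lie below the other, both barriers taken in electronic energy above the reactant at its lowest located minimum at ωB97M-V/def2-TZVP//B3LYP-D3(BJ)/def2-SVP in the gas phase, came out 2.7 kcal/mol too small. Going from the fluoro member to the 3-fluorophenyl member, the barrier in electronic energy above the reactant at its lowest located minimum at ωB97M-V/def2-TZVP//B3LYP-D3(BJ)/def2-SVP in the gas phase of the 3-fluorophenyl member lies 4.2 kcal/mol below that of the fluoro member.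

Now I open each transition state. By bond order is meant the Wiberg bond order in the IAO basis, by charge the IAO charge, at B3LYP-D3(BJ)/def2-SVP. The group stands on C2. I take C5-H5 and then H6-C6.

I start with the fluoro member: H6-C6 at the transition state of the fluoro member, 1.50 Å, and C5-H5, 1.50 Å, are about the same. On progress, C5-H5 and H6-C6 are about equally far along at the transition state of the fluoro member. Now I turn to the 3-fluorophenyl member: H6-C6 at the transition state of the 3-fluorophenyl member, 1.50 Å, and C5-H5, 1.50 Å, are about the same. Its progress I read the same way: H6-C6 and C5-H5 are about equally far along at the transition state of the 3-fluorophenyl member.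

Next I set the two members side by side across the reacting atoms: the two members are about the same in the H6-H5 distance, the H6-C6 distance, the C5-H5 distance, the charge on H6, the charge on C6 and the charge on H5, all at the transition state. Where on the path does each saddle point stand? The transition state is central in both members.

I still owe one atom, C5, the neighbour of C2. The charge on C5 at the transition state of the fluoro member, -0.19 e, is more negative than that at the transition state of the 3-fluorophenyl member, -0.16 e.

Where does the step end? The reaction energy in electronic energy between the separate, relaxed molecules of the two sides at ωB97M-V/def2-TZVP//B3LYP-D3(BJ)/def2-SVP in the gas phase for the 3-fluorophenyl member, 0.6 kcal/mol, is lower than that for the fluoro member, 2.4 kcal/mol.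

I make one last check on the barriers: the barrier in electronic energy above the reactant at its lowest located minimum at B3LYP-D3(BJ)/def2-SVP in the gas phase for the fluoro member, 50.2 kcal/mol, is higher than that for the 3-fluorophenyl member, 46.3 kcal/mol.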